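`C[C@@H:2](c1ncco1)[C:5](=O)[CH:6]=[N+:9]=[N-:8]`

C2-C6 has to be made, and C2-C5 and C6-N9 have to be broken, in `C[C@@H:2](c1ncco1)[C:5](=O)[CH:6]=[N+:9]=[N-:8]>>C[C@@H:2](c1ncco1)[CH:6]=[C:5]=O.[N:9]#[N:8]`. As drawn, from left to right, this step is a Wolff rearrangement. The reactant `C[C@@H:2](c1ncco1)[C:5](=O)[CH:6]=[N+:9]=[N-:8]` is a diazo ketone. C5 is the carbonyl carbon, bonded to its oxygen, to C2 and to C6. C6 bears one hydrogen and the diazo group, in which N9 carries the positive formal charge and N8, at the end, the negative one. C2 is a stereocentre with one hydrogen, a methyl group and an oxazole ring, a five-membered ring joined to C2 through the carbon that lies between its nitrogen and its oxygen. In the step, C2 passes from C5 to C6. C5-C6 rises to a double bond. N9 leaves C6 with N8 as dinitrogen, `[N:9]#[N:8]`, and N9-N8, drawn double in the reactant, is drawn triple there. The other product, `C[C@@H:2](c1ncco1)[CH:6]=[C:5]=O`, is a ketene: C5 has two double bonds, one to oxygen and one to C6, and C6 bears one hydrogen and C2. Both products are neutral as drawn. Barriers are heights above the reactant at its lowest located minimum; the structures are the gas-phase ones throughout, and a solvent model is laid on them in single-point calculations; barriers are told in electronic energy, at B3LYP-D3(BJ)/def2-SVP. The barrier of this step is 43.8 kcal/mol in a conductor-like polarizable continuum model of acetonitrile, 44.4 kcal/mol in the SMD (solvation model based on density) continuum model of acetonitrile: the change of model shifts the barrier by +0.6 kcal/mol. With 110 steps of this class counted, the median shift of the barrier is +0.6 kcal/mol; eight of ten lie between +0.3 kcal/mol and +0.8 kcal/mol; this step, itself counted, lies within that span. As for a further step of this class, the barrier in the conductor-like model of acetonitrile plus 0.6 kcal/mol serves as the estimate of the one in the SMD model of acetonitrile; the margin on that is 0.3 kcal/mol (so far does the span reach from its median); the margin speaks of the shift alone and leaves open whether either model is right. Put to this step, the rule gives 43.8 kcal/mol plus 0.6 kcal/mol, or 44.4 kcal/mol: to the tenth the barrier computed in the SMD model of acetonitrile; without the 0.6 kcal/mol of the rule the gap is 0.6 kcal/mol. On the same geometries the more reliable ωB97M-V/def2-TZVP puts this step's gas-phase barrier 9.2 kcal/mol lower than B3LYP-D3(BJ)/def2-SVP does.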